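Bonds to make and break in `CC/[C:3](=[CH:1]/[CH-:4][N+:2]#[C:7]C)[CH3:5]>>CC[C:3](/[CH:1]=[CH:4]\[N:2]=[CH:7]\C)=[CH2:5]`: H5-C7 forms, H5-C5 breaks. The step drawn here, read from left to right, is a [1,6] shift of hydrogen from a methyl group, cis to the dipole on the far carbon of the vinyl group, to the nitrile carbon of a C-vinyl nitrile ylide, giving a 2-azatriene. In the reactant, C7 carries a methyl group and a triple bond to N2, which bears the formal plus charge. C4, bonded to N2, has one hydrogen and the formal minus charge, and is joined to C1, which has one hydrogen and a double bond to C3. C3 also bears an ethyl group and C5, a methyl carbon with three hydrogens, H5 among them. C5-C3 rises to a double bond, C3-C1 drops to a single bond, and C1-C4 rises to a double bond. In the neutral product, C5 is a methylene end, and C7 bears the former H5 and its methyl group, with a double bond to N2. Both barriers count from the reactant at its lowest located minimum, at B3LYP-D3(BJ)/def2-SVP in the gas phase, with geometries and harmonic frequencies of that level; in this class one molecule passes through the saddle point. The energy that vibrations keep at absolute zero, the zero-point energy, differs between starting point and saddle point: that difference is added to the electronic barrier. In electronic energy the barrier is 13.1 kcal/mol, with zero-point energy 11.0 kcal/mol: this step's correction comes to -2.1 kcal/mol. Over 166 counted steps of the class: a median correction of -2.2 kcal/mol, -2.5 kcal/mol to -2.0 kcal/mol for four in five; this step's correction lies inside that range. A margin of 0.3 kcal/mol around the electronic barrier less 2.2 kcal/mol took in at least four in five of these steps: keep it for a further step. Checked on this step itself: 10.9 kcal/mol from the rule, 11.0 kcal/mol from the calculation, a distance of 0.1 kcal/mol, inside the margin.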